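Two bonds have to be made in `CC(C)O[C:3](=[O:8])[CH:5]=[C:1]=[O:7].c1csc([CH:2]=[O:6])c1>>CC(C)O[C:3]1=[CH:5][C:1](=[O:7])[O:6][C@@H:2](c2cccs2)[O:8]1`: O8-C2 and C1-O6. None is drawn as breaking outright, yet the bonding around them is rearranged: C2-O6 drops to a single bond, O8-C3 drops to a single bond, C5-C1 drops to a single bond, and C3-C5 rises to a double bond. Read the product and you find a six-membered ring, with the thiophene ring on one of its carbons and the isopropoxy group on another. The step drawn here, read from left to right, is a [4+2] cycloaddition of an alpha-oxoketene with a carbonyl compound to a 1,3-dioxin-4-one.

What is open? How high is the barrier of this step, and what exactly do you mean when you say "the barrier"? Which kind of energy do you quote, and from which starting point do you count?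

Let us settle a convention. Unless something else is named, an energy here is an electronic energy at ωB97M-V/def2-TZVP on geometries from B3LYP-D3(BJ)/def2-SVP in the gas phase, and a barrier is counted from the separated molecules. The calculation gives a barrier in electronic energy above the separated molecules at ωB97M-V/def2-TZVP//B3LYP-D3(BJ)/def2-SVP in the gas phase that comes to 8.3 kcal/mol.

Now walk through the kinds of energy, one at a time. What about zero-point energy? Here you get a barrier in electronic energy with zero-point energy above the separated molecules at ωB97M-V/def2-TZVP//B3LYP-D3(BJ)/def2-SVP in the gas phase that comes to 10.0 kcal/mol. And enthalpy? Next comes a barrier in enthalpy above the separated molecules at ωB97M-V/def2-TZVP//B3LYP-D3(BJ)/def2-SVP in the gas phase that comes to 9.4 kcal/mol. Free energy is the next stop, and there the saddle point carries a barrier in free energy (harmonic, 1 atm) above the separated molecules at ωB97M-V/def2-TZVP//B3LYP-D3(BJ)/def2-SVP in the gas phase that comes to 23.6 kcal/mol.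

The treatment after Grimme gives each vibration an entropy between that of a harmonic oscillator and that of a free rotor, closer to the rotor the softer the vibration, while zero-point energy and enthalpy stay harmonic. With that treatment you have a barrier in free energy (low modes after Grimme, 1 atm) above the separated molecules at ωB97M-V/def2-TZVP//B3LYP-D3(BJ)/def2-SVP in the gas phase that comes to 24.6 kcal/mol.

What about the standard state? The harmonic route gives a barrier in free energy (harmonic, 1 M) above the separated molecules at ωB97M-V/def2-TZVP//B3LYP-D3(BJ)/def2-SVP in the gas phase that comes to 21.7 kcal/mol. The route through the low modes gives a barrier in free energy (low modes after Grimme, 1 M) above the separated molecules at ωB97M-V/def2-TZVP//B3LYP-D3(BJ)/def2-SVP in the gas phase that comes to 22.7 kcal/mol.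

So far every count began at the separated molecules. From where else can you count? You meet a barrier in electronic energy above the complex of the two partners at ωB97M-V/def2-TZVP//B3LYP-D3(BJ)/def2-SVP in the gas phase that comes to 12.5 kcal/mol. Beside it stand a barrier in electronic energy with zero-point energy above the complex of the two partners at ωB97M-V/def2-TZVP//B3LYP-D3(BJ)/def2-SVP in the gas phase that comes to 13.7 kcal/mol and a barrier in enthalpy above the complex of the two partners at ωB97M-V/def2-TZVP//B3LYP-D3(BJ)/def2-SVP in the gas phase that comes to 12.4 kcal/mol. The free-energy route offers a barrier in free energy (harmonic, 1 atm) above the complex of the two partners at ωB97M-V/def2-TZVP//B3LYP-D3(BJ)/def2-SVP in the gas phase that comes to 16.8 kcal/mol and a barrier in free energy (low modes after Grimme, 1 atm) above the complex of the two partners at ωB97M-V/def2-TZVP//B3LYP-D3(BJ)/def2-SVP in the gas phase that comes to 15.5 kcal/mol. The other standard state offers a barrier in free energy (harmonic, 1 M) above the complex of the two partners at ωB97M-V/def2-TZVP//B3LYP-D3(BJ)/def2-SVP in the gas phase that comes to 16.8 kcal/mol and a barrier in free energy (low modes after Grimme, 1 M) above the complex of the two partners at ωB97M-V/def2-TZVP//B3LYP-D3(BJ)/def2-SVP in the gas phase that comes to 15.5 kcal/mol.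

How far apart do the two zeros lie? Counted from the complex of the two partners the barrier in electronic energy at B3LYP-D3(BJ)/def2-SVP in the gas phase is 6.2 kcal/mol higher than counted from the separated molecules. One caution: in a basis of this size each partner borrows the other's basis functions once the two are close, which lowers the complex and the transition state by a few kcal/mol against the separated molecules (basis-set superposition).

Where does the step lead? The path has a reaction energy of -8.4 kcal/mol in electronic energy between the minima at the two ends of the path at B3LYP-D3(BJ)/def2-SVP in the gas phase. The step shows a reaction energy of -9.2 kcal/mol in electronic energy between the minima at the two ends of the path at ωB97M-V/def2-TZVP//B3LYP-D3(BJ)/def2-SVP in the gas phase.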